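What sits on the reacting atoms, before anything is assumed? The drawing answers that: `COC(=O)[N:1]=[N+:7]=[N-:9].CN(C)C(=O)[CH:4]=[CH2:2]>>COC(=O)[N:1]1[N:7]=[N:9][C@H:4](C(=O)N(C)C)[CH2:2]1`. N1, at one end of the three-nitrogen chain, carries the methoxycarbonyl group. C4, the inner carbon of the double bond, carries the dimethylamide group, and C2 is a methylene end.

The step drawn here, read from left to right, is a 1,3-dipolar cycloaddition of an azide to an alkene.

Which bonds have to change? N1-C2 forms and N9-C4 forms, so two bonds form and a five-membered ring closes through N1, N7, N9, C4 and C2. C2-C4 and N1-N7 each drop to a single bond.

What should all that cost? The forecaster reasoned that bending the linear azide and giving up the conjugation of the alkene would take energy. It reasoned that with an electron-withdrawing group on each partner the orbital match would be only moderate. And what should the step release? The forecaster judged that two sigma bonds gained for two pi bonds and a stable ring should make the step clearly downhill. It expected the lost conjugation of the alkene to take a little off that.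

Before a height can mean anything, its terms have to be fixed: here the level is ωB97M-V/def2-TZVP//B3LYP-D3(BJ)/def2-SVP in the gas phase, energies are told in electronic energy and a barrier is measured from the separated molecules, save where something else is named. The calculation gives a barrier of 16.5 kcal/mol in electronic energy above the separated molecules at ωB97M-V/def2-TZVP//B3LYP-D3(BJ)/def2-SVP in the gas phase. The blind forecast of 23.0 kcal/mol for the barrier in electronic energy above the separated molecules at ωB97M-V/def2-TZVP//B3LYP-D3(BJ)/def2-SVP in the gas phase proved 6.5 kcal/mol too high.

Is that one number the whole answer? The two partners can also meet first, and the complex they form is a starting point of its own. Counted from there, the saddle point carries a barrier of 25.5 kcal/mol in electronic energy above the complex of the two partners at ωB97M-V/def2-TZVP//B3LYP-D3(BJ)/def2-SVP in the gas phase. How far apart do the two zeros lie? Counted from the complex of the two partners the barrier in electronic energy at B3LYP-D3(BJ)/def2-SVP in the gas phase is 11.8 kcal/mol higher than counted from the separated molecules. One caution: in a basis of this size each partner borrows the other's basis functions once the two are close, which lowers the complex and the transition state by a few kcal/mol against the separated molecules (basis-set superposition).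

What does a change of method do? Keeping the structures of the saddle point and of the minima on both sides as B3LYP-D3(BJ)/def2-SVP gave them, the barrier in electronic energy above the separated molecules in the gas phase is 9.5 kcal/mol at B3LYP-D3(BJ)/def2-SVP, 15.4 kcal/mol at B3LYP/6-31G(d), 18.4 kcal/mol at ωB97X-D/def2-TZVP and 16.5 kcal/mol at ωB97M-V/def2-TZVP. Taken as a shift, in electronic energy in the gas phase, the change from B3LYP-D3(BJ)/def2-SVP to B3LYP/6-31G(d)//B3LYP-D3(BJ)/def2-SVP raises the barrier, counted from the separated molecules, by 5.9 kcal/mol. A second shift belongs beside it: in electronic energy in the gas phase, the change from B3LYP-D3(BJ)/def2-SVP to ωB97X-D/def2-TZVP//B3LYP-D3(BJ)/def2-SVP raises the barrier, counted from the separated molecules, by 8.9 kcal/mol.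

What remains to ask is what a surrounding continuum does. Going from the gas phase to a conductor-like polarizable continuum model of acetonitrile at B3LYP-D3(BJ)/def2-SVP, in electronic energy, raises the barrier, counted from the separated molecules, by 1.8 kcal/mol. Next, going from the gas phase to the SMD (solvation model based on density) continuum model of acetonitrile at B3LYP-D3(BJ)/def2-SVP, in electronic energy, moves the barrier, counted from the separated molecules, by 0.2 kcal/mol: the two values count as about the same. The third continuum completes the set: going from the gas phase to the SMD (solvation model based on density) continuum model of toluene at B3LYP-D3(BJ)/def2-SVP, in electronic energy, moves the barrier, counted from the separated molecules, by 0.6 kcal/mol: the two values count as about the same.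

Where does the step lead? The step delivers a reaction energy that comes to -32.3 kcal/mol in electronic energy between the separate, relaxed molecules of the two sides at ωB97M-V/def2-TZVP//B3LYP-D3(BJ)/def2-SVP in the gas phase. The blind forecast of -30.0 kcal/mol for the reaction energy in electronic energy between the separate, relaxed molecules of the two sides at ωB97M-V/def2-TZVP//B3LYP-D3(BJ)/def2-SVP in the gas phase proved 2.3 kcal/mol too high. The path shows a reaction energy that comes to -22.4 kcal/mol in electronic energy between the minima at the two ends of the path at ωB97M-V/def2-TZVP//B3LYP-D3(BJ)/def2-SVP in the gas phase. The path also shows a reaction energy that comes to -18.8 kcal/mol in electronic energy between the minima at the two ends of the path at B3LYP-D3(BJ)/def2-SVP in the gas phase.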